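The trimethylsilyl group of `C[C:4]1=[CH:9][CH:2]=[CH:1][C@H:7]1[Si:8](C)(C)C` sits on C7, and the methyl group sits on C4, the ring neighbour of C7 on one side; C1, the neighbour on the other side, carries only hydrogen. In the product `C[C:4]1=[CH:7][C@H:1]([Si:8](C)(C)C)[CH:2]=[CH:9]1` the silyl group stands on C1. The Si8-C1 bond forms and the Si8-C7 bond breaks, C7-C4 and C2-C9 rise to double bonds, and C1-C2 and C9-C4 drop to single bonds.

The forecaster pictured silicon bridging C7 and C1 in the transition state. It reasoned that a long, easily stretched bond to carbon would let silicon tolerate contact with two carbons at once. The forecaster concluded that the barrier should lie well below that of a hydrogen shift in the same ring. The forecaster reasoned that C4 would pass from a diene terminus to an internal diene position, and it expected a slight gain from that change. Relief of the contact between the methyl and silyl groups should add a little more. The step should therefore be mildly downhill.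

For the energies that come next, barriers are counted from the reactant at its lowest located minimum; unless something else is named they are given in electronic energy, in the gas phase, at ωB97M-V/def2-TZVP//B3LYP-D3(BJ)/def2-SVP. The migration of silicon from C7 to C1 comes out with a barrier of 14.0 kcal/mol in electronic energy above the reactant at its lowest located minimum at ωB97M-V/def2-TZVP//B3LYP-D3(BJ)/def2-SVP in the gas phase. The blind forecast of 15.0 kcal/mol for the barrier in electronic energy above the reactant at its lowest located minimum at ωB97M-V/def2-TZVP//B3LYP-D3(BJ)/def2-SVP in the gas phase came out 1.0 kcal/mol too high, which counts as a hit. Between the two ends of the step the calculation places a -0.5 kcal/mol reaction energy in electronic energy between the separate, relaxed molecules of the two sides at ωB97M-V/def2-TZVP//B3LYP-D3(BJ)/def2-SVP in the gas phase. The blind forecast of -1.0 kcal/mol for the reaction energy in electronic energy between the separate, relaxed molecules of the two sides at ωB97M-V/def2-TZVP//B3LYP-D3(BJ)/def2-SVP in the gas phase came out 0.5 kcal/mol too low, which counts as a hit.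

The same saddle point can be quoted in other kinds of energy. The vibrational zero point brings a barrier of 13.7 kcal/mol in electronic energy with zero-point energy above the reactant at its lowest located minimum at ωB97M-V/def2-TZVP//B3LYP-D3(BJ)/def2-SVP in the gas phase. Going from electronic energy to electronic energy with zero-point energy at B3LYP-D3(BJ)/def2-SVP in the gas phase moves the barrier, counted from the reactant at its lowest located minimum, by 0.3 kcal/mol, which counts as about the same. The next kind of energy gives a barrier of 13.4 kcal/mol in enthalpy above the reactant at its lowest located minimum at ωB97M-V/def2-TZVP//B3LYP-D3(BJ)/def2-SVP in the gas phase. Going from electronic energy to enthalpy at B3LYP-D3(BJ)/def2-SVP in the gas phase moves the barrier, counted from the reactant at its lowest located minimum, by 0.6 kcal/mol, which counts as about the same.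

The free energy of activation is the difference in Gibbs energy between the transition state and the reactant, the quantity that enters the rate constant of a step. Its harmonic form gives a barrier of 14.0 kcal/mol in free energy (harmonic, 1 atm) above the reactant at its lowest located minimum at ωB97M-V/def2-TZVP//B3LYP-D3(BJ)/def2-SVP in the gas phase. Going from electronic energy to free energy (harmonic, 1 atm) at B3LYP-D3(BJ)/def2-SVP in the gas phase moves the barrier, counted from the reactant at its lowest located minimum, by 0.0 kcal/mol, which counts as about the same. For the treatment of the low modes the calculation has a barrier of 14.2 kcal/mol in free energy (low modes after Grimme, 1 atm) above the reactant at its lowest located minimum at ωB97M-V/def2-TZVP//B3LYP-D3(BJ)/def2-SVP in the gas phase. Going from electronic energy to free energy (low modes after Grimme, 1 atm) at B3LYP-D3(BJ)/def2-SVP in the gas phase moves the barrier, counted from the reactant at its lowest located minimum, by 0.2 kcal/mol, which counts as about the same. The standard state comes next, with a barrier of 14.0 kcal/mol in free energy (harmonic, 1 M) above the reactant at its lowest located minimum at ωB97M-V/def2-TZVP//B3LYP-D3(BJ)/def2-SVP in the gas phase and a barrier of 14.2 kcal/mol in free energy (low modes after Grimme, 1 M) above the reactant at its lowest located minimum at ωB97M-V/def2-TZVP//B3LYP-D3(BJ)/def2-SVP in the gas phase.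

The count also has a starting point of its own at the reactant end of the path, and from there the calculation has a barrier of 14.0 kcal/mol in electronic energy above the minimum at the reactant end of the path at ωB97M-V/def2-TZVP//B3LYP-D3(BJ)/def2-SVP in the gas phase.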